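Which bonds have to be made, and which broken, in `C[C:1](=[O:2])[CH:7]=[C:3]=[O:8].C[Si](C)(C)[C:6]#[CH:9]>>C[Si](C)(C)[c:6]1[c:3](=[O:8])[cH:7][c:1](C)[o:2][cH:9]1`?

As drawn, from left to right, this step is a [4+2] cycloaddition of an alpha-oxoketene with an alkyne to a 4H-pyran-4-one.

Two bonds form, O2-C9 and C3-C6, and these two new bonds close a ring. Neither reactant loses a connection between two atoms: every bond that is drawn on the left still joins the same atoms on the right.

What are the two molecules on the left? The first is an open chain. Its ketone carbonyl, C1 double-bonded to O2, is joined through C7 to a ketene unit, in which C7, C3 and O8 are linked by two consecutive double bonds. The second is a terminal alkyne, with C6 triple-bonded to C9.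

What stands on the right? One molecule, with a six-membered ring of five carbons and one oxygen. O2 is the ring oxygen, and O8 stands outside the ring as the carbonyl oxygen on C3.

Which of the old bonds change as drawn? C1-C7 rises to a double bond. O2-C1 drops to a single bond, and C7-C3 drops to a single bond. C9-C6, a triple bond on the left, is a double bond on the right.

What sits at the reacting atoms? C6 carries the trimethylsilyl group and C9 a hydrogen. Next to O2, C1 carries a methyl group.

The class is one in which two molecules become one; both reaction energies are differences between the separate, relaxed molecules of the two sides, product side less reactant side; geometries, harmonic frequencies and energies are all computed at B3LYP-D3(BJ)/def2-SVP in the gas phase; 298.15 K, every species an ideal gas at 1 atm. This step's reaction energy is -60.9 kcal/mol in electronic energy and -41.1 kcal/mol in free energy: a correction of +19.8 kcal/mol. Two molecules end as one, so free motion has turned into vibration: the entropy term alone comes to +15.6 kcal/mol; zero-point energy and thermal enthalpy make up the other +4.2 kcal/mol of the correction. Over 22,021 computed steps of every class in which two molecules become one (up to 28 non-hydrogen atoms), around a median of +18.1 kcal/mol, four in five of the corrections lie from +16.1 kcal/mol to +19.7 kcal/mol; a step of an unknown class can go by this: add 18.1 kcal/mol to its electronic reaction energy, give or take 2.0 kcal/mol. That count is mostly of cycloadditions, though, and a whole class of any kind can lie outside its margin, often at about 15 kcal/mol. +18.8 kcal/mol is the median correction of 277 counted steps of this one class; four in five of them lie from +17.5 kcal/mol to +20.1 kcal/mol; the step told here stands inside that range. With the class known, add 18.8 kcal/mol to a further step's electronic reaction energy to get the one in free energy, with a margin of 1.3 kcal/mol, as far as that range reaches from the median; the two margins come from how far the corrections scatter; the error of the level itself is in neither. On this step the coarser rule gives -42.8 kcal/mol against -41.1 kcal/mol computed: 1.7 kcal/mol apart, inside the coarser rule's margin of 2.0 kcal/mol. The class's rule on this step: -60.9 kcal/mol plus 18.8 kcal/mol gives -42.1 kcal/mol, 1.0 kcal/mol from the computed -41.1 kcal/mol, inside the class's margin of 1.3 kcal/mol; on this step the class's rule is the closer of the two. With the geometries unchanged, a better level, ωB97M-V/def2-TZVP, gives this step an electronic reaction energy of -52.7 kcal/mol.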